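Read as drawn, `CC(=O)OC[C:6]([N-:1][N+:7]#[C:8]C)=[O:3]>>CC(=O)OC[c:6]1[n:1][n:7][c:8](C)[o:3]1` places a methyl group on C8 and, on C6, a methylene that carries the ester group. The step drawn here, read from left to right, is a ring closure of an N-acyl nitrile imine to a 1,3,4-oxadiazole. C6 is the carbonyl carbon of the acyl group: it holds O3 by a double bond and is also bonded to N1, which bears the formal negative charge. N1 is joined to N7, which bears the formal positive charge, and N7 is triple-bonded to C8. The product holds a five-membered ring and no formal charges. One bond forms, C8-O3, and none is drawn as breaking. C6-O3 drops to a single bond, N7-C8 drops to a double bond, and N1-C6 gains double-bond character.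

How high is the saddle point on the way to the new bond? From which starting point is its height counted? How far does the figure move when the level of theory changes on the same geometries, and what does a surrounding continuum do to it?

The energies need a convention at this point: barriers are counted from the reactant at its lowest located minimum; unless something else is named they are given in electronic energy, in the gas phase, at ωB97M-V/def2-TZVP//B3LYP-D3(BJ)/def2-SVP. In the calculation, the ring closure has to pass a barrier of 5.4 kcal/mol in electronic energy above the reactant at its lowest located minimum at ωB97M-V/def2-TZVP//B3LYP-D3(BJ)/def2-SVP in the gas phase. That count starts from the lowest minimum of the reactant. The path itself has a minimum of its own on the reactant side, and this offers a second starting point. The same saddle point then carries a barrier of 4.9 kcal/mol in electronic energy above the minimum at the reactant end of the path at ωB97M-V/def2-TZVP//B3LYP-D3(BJ)/def2-SVP in the gas phase.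

The geometries can stay as they are while the energy is evaluated anew. With the saddle point and the minima on both sides kept as optimised at B3LYP-D3(BJ)/def2-SVP, the barrier in electronic energy above the reactant at its lowest located minimum in the gas phase comes to 7.6 kcal/mol at B3LYP-D3(BJ)/def2-SVP, 6.7 kcal/mol at B3LYP/6-31G(d), 5.6 kcal/mol at B3LYP-D3(BJ)/6-31G(d), 7.8 kcal/mol at ωB97X-D/def2-SVP and 5.4 kcal/mol at ωB97M-V/def2-TZVP. Three of these levels each have a shift of their own against the level of the geometry. First, set against B3LYP-D3(BJ)/def2-SVP, B3LYP/6-31G(d)//B3LYP-D3(BJ)/def2-SVP moves the barrier, counted from the reactant at its lowest located minimum, by 0.9 kcal/mol, which counts as about the same, both in electronic energy in the gas phase. Next, set against B3LYP-D3(BJ)/def2-SVP, B3LYP-D3(BJ)/6-31G(d)//B3LYP-D3(BJ)/def2-SVP lowers the barrier, counted from the reactant at its lowest located minimum, by 2.0 kcal/mol, both in electronic energy in the gas phase. Third, set against B3LYP-D3(BJ)/def2-SVP, ωB97X-D/def2-SVP//B3LYP-D3(BJ)/def2-SVP moves the barrier, counted from the reactant at its lowest located minimum, by 0.2 kcal/mol, which counts as about the same, both in electronic energy in the gas phase.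

The continuum comes last, with two models for each of two solvents. Going from the gas phase to a conductor-like polarizable continuum model of acetonitrile at B3LYP-D3(BJ)/def2-SVP, in electronic energy, raises the barrier, counted from the reactant at its lowest located minimum, by 1.6 kcal/mol; going from the gas phase to the SMD (solvation model based on density) continuum model of acetonitrile at B3LYP-D3(BJ)/def2-SVP, in electronic energy, raises the barrier, counted from the reactant at its lowest located minimum, by 1.5 kcal/mol. For the second solvent, going from the gas phase to a conductor-like polarizable continuum model of toluene at B3LYP-D3(BJ)/def2-SVP, in electronic energy, moves the barrier, counted from the reactant at its lowest located minimum, by 0.8 kcal/mol, which counts as about the same; going from the gas phase to the SMD (solvation model based on density) continuum model of toluene at B3LYP-D3(BJ)/def2-SVP, in electronic energy, raises the barrier, counted from the reactant at its lowest located minimum, by 1.2 kcal/mol.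

Where does the step lead? The step has a reaction energy of -38.1 kcal/mol in electronic energy between the minima at the two ends of the path at ωB97M-V/def2-TZVP//B3LYP-D3(BJ)/def2-SVP in the gas phase. The same step shows a reaction energy of -29.4 kcal/mol in electronic energy between the minima at the two ends of the path at B3LYP-D3(BJ)/def2-SVP in the gas phase.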